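Study notes on one carbene step. Start with what the forecaster had in hand: the structures, the bonds that change, the level and the medium. It had no number of the calculation, so every energy and every length lay out of its sight.

The step as drawn is `[F:7][C:6][F:5].Clc1ccccc1[C:4]#[C:3]c1ccccc1>>Clc1ccccc1[C:4]1=[C:3](c2ccccc2)[C@@:6]1([F:7])[F:5]`. Partner A is `[F:7][C:6][F:5]`, which bears F5, C6 and F7, and partner B is `Clc1ccccc1[C:4]#[C:3]c1ccccc1`, which bears C3 and C4. The step drawn here, read from left to right, is an addition of a singlet carbene to an alkyne (a cyclopropene forms).

Reading the drawing: C6 carries F5 and F7. C3 bears the plain phenyl ring, and C4 bears the ring with the ortho chlorine. Two bonds form, C6-C4 and C6-C3, and the triple bond C4-C3 becomes a double bond. The product is a three-membered ring.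

The forecaster judged that the carbene would be a tame one, since the two fluorine atoms should donate into its empty p orbital. It reasoned that the alkyne would be a poor partner, since closing the small ring should make the step give back less energy and the conjugated linear system would have to be disturbed. The forecaster concluded that the step would face a real barrier.

The forecaster pictured the empty p orbital of C6 engaging the alkyne at one carbon. It expected that carbon to be C3, since the ortho chlorine should shield C4 and since it took C3 for the more electron-rich end (probably a mistake, as the electron-withdrawing chlorophenyl ring tends to make C4 the richer one). At the transition state C6-C3 should then be the shorter forming bond, and C6-C4 should be the longer one. The transition state should be central, since the carbene would be stabilised and the small ring would cost energy to close.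

Now to the calculation, one question at a time. How high is the climb? Energies are given in enthalpy at B3LYP-D3(BJ)/def2-TZVP//B3LYP-D3(BJ)/def2-SVP in the gas phase, unless something else is named, and a barrier is counted from the separated molecules. The calculation gives a 3.7 kcal/mol barrier in enthalpy above the separated molecules at B3LYP-D3(BJ)/def2-TZVP//B3LYP-D3(BJ)/def2-SVP in the gas phase. The blind forecast of 13.0 kcal/mol for the barrier in enthalpy above the separated molecules at B3LYP-D3(BJ)/def2-TZVP//B3LYP-D3(BJ)/def2-SVP in the gas phase came out 9.3 kcal/mol too high. For the whole step there is a -47.6 kcal/mol reaction energy in enthalpy between the separate, relaxed molecules of the two sides at B3LYP-D3(BJ)/def2-TZVP//B3LYP-D3(BJ)/def2-SVP in the gas phase.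

Next, the geometry of the saddle point. The optimised structure has C6-C4 measuring 2.10 Å at the transition state. The forecast of 2.65 Å for C6-C4 came out 0.55 Å too long. The other new bond shows C6-C3 measuring 2.56 Å. The forecast of 2.25 Å for C6-C3 came out 0.31 Å too short. The finished ring has C6-C4 measuring 1.45 Å at the product end of the path and C6-C3 measuring 1.45 Å.

What motion crosses the saddle? It carries a single imaginary frequency of 226i cm-1, and C6-C4 makes up 80% of the stretching of the two forming bonds in the imaginary mode. The path has a single stage, and along the path C6-C4 changes before C6-C3.

Which pair of frontier levels sits closer? Partner A has the HOMO of partner A at -8.2 eV at B3LYP-D3(BJ)/def2-SVP and the LUMO of partner A at -2.4 eV at B3LYP-D3(BJ)/def2-SVP. Partner B has the HOMO of partner B at -6.0 eV at B3LYP-D3(BJ)/def2-SVP and the LUMO of partner B at -1.7 eV at B3LYP-D3(BJ)/def2-SVP. The gap from the HOMO of partner B to the LUMO of partner A at B3LYP-D3(BJ)/def2-SVP, 3.7 eV, is smaller than the gap from the HOMO of partner A to the LUMO of partner B at B3LYP-D3(BJ)/def2-SVP, 6.5 eV.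

Where does the charge go? The charges are IAO charges and the bond orders are of Wiberg's kind, in the IAO basis, at B3LYP-D3(BJ)/def2-SVP. Partner B has given up 0.14 e of charge at the transition state, and partner A has taken up 0.14 e of charge at the transition state.

What does reshaping the partners cost? The electronic distortion energy of partner A at B3LYP-D3(BJ)/def2-SVP in the gas phase, 0.7 kcal/mol, is smaller than that of partner B, 7.0 kcal/mol. The same geometry carries an electronic interaction energy of -7.0 kcal/mol between the two distorted partners at the transition state at B3LYP-D3(BJ)/def2-SVP in the gas phase.

Last question: how far have the bonds come? The bond order of C6-C4 at the transition state, 0.33, is larger than that of C6-C3, 0.21. The old triple bond shows C4-C3 with a bond order of 2.35 at the transition state. C6-C4 stands at 31% of its change in bond order, and C6-C3 stands at 20% of its change in bond order. The two forming bonds have made 26% of their change in bond order on average, and the calculation adds a synchronicity of 0.78 at the transition state. The blind forecast that the transition state would be central does not hold: the transition state is early.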